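`CC(=O)[N:3]1[CH:4]=[C:2](C(C)(C)C)[CH2:9]1`

Student: If I take the same step to other levels of theory, what becomes of its barrier?

Tutor: The acetyl group sits on N3 and the tert-butyl group on C2, as the drawn step shows: `CC(=O)[N:3]1[CH:4]=[C:2](C(C)(C)C)[CH2:9]1>>CC(=O)/[N:3]=[CH:4]/[C:2](C(C)(C)C)=[CH2:9]`. The ring on the left has four atoms, N3, C4, C2 and C9. C4 carries one hydrogen, C9 carries two, and C4 and C2 share the double bond. Across the arrow, N3-C9 breaks, N3-C4 and C2-C9 each rise to a double bond, and C4-C2 drops to a single bond. As drawn, from left to right, this step is a ring opening of N-acyl-2-azetines to N-acyl-1-azadienes.

The saddle point and the minima on both sides were optimised at B3LYP-D3(BJ)/def2-SVP, and every other level here is a single point on those geometries. What does each of those levels do to the barrier? How high does the barrier stand at each one? And what of the reaction energy? The level is B3LYP-D3(BJ)/def2-SVP in the gas phase, the energies are given in electronic energy and a barrier is counted from the reactant at its lowest located minimum, unless something else is named.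

Take the dispersion term by itself to begin with. At B3LYP-D3(BJ)/def2-SVP, in electronic energy, the D3(BJ) dispersion term moves the barrier, counted from the reactant at its lowest located minimum, by 0.6 kcal/mol: the two values count as about the same. Now come three basis sets that share one functional, one after another. For the first of them, from B3LYP-D3(BJ)/def2-SVP to M06-2X/6-31G(d)//B3LYP-D3(BJ)/def2-SVP the barrier, counted from the reactant at its lowest located minimum, rises by 3.7 kcal/mol; both barriers are in electronic energy in the gas phase. For the second, from B3LYP-D3(BJ)/def2-SVP to M06-2X/6-311+G(d,p)//B3LYP-D3(BJ)/def2-SVP the barrier, counted from the reactant at its lowest located minimum, rises by 2.9 kcal/mol; both barriers are in electronic energy in the gas phase. For the third, from B3LYP-D3(BJ)/def2-SVP to M06-2X/def2-TZVP//B3LYP-D3(BJ)/def2-SVP the barrier, counted from the reactant at its lowest located minimum, rises by 3.3 kcal/mol; both barriers are in electronic energy in the gas phase. One level remains, with a functional of its own, and for that one, from B3LYP-D3(BJ)/def2-SVP to ωB97X-D/6-311+G(d,p)//B3LYP-D3(BJ)/def2-SVP the barrier, counted from the reactant at its lowest located minimum, rises by 3.1 kcal/mol; both barriers are in electronic energy in the gas phase.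

Now the barriers themselves, in the same order of levels. We begin with a 37.5 kcal/mol barrier in electronic energy above the reactant at its lowest located minimum at B3LYP-D3(BJ)/def2-SVP in the gas phase. Beside it stands a 38.1 kcal/mol barrier in electronic energy above the reactant at its lowest located minimum at B3LYP/def2-SVP//B3LYP-D3(BJ)/def2-SVP in the gas phase. The three basis sets open with a 41.2 kcal/mol barrier in electronic energy above the reactant at its lowest located minimum at M06-2X/6-31G(d)//B3LYP-D3(BJ)/def2-SVP in the gas phase. Then the calculation has a 40.4 kcal/mol barrier in electronic energy above the reactant at its lowest located minimum at M06-2X/6-311+G(d,p)//B3LYP-D3(BJ)/def2-SVP in the gas phase. The third of them carries a 40.8 kcal/mol barrier in electronic energy above the reactant at its lowest located minimum at M06-2X/def2-TZVP//B3LYP-D3(BJ)/def2-SVP in the gas phase. The remaining level closes the series with a 40.6 kcal/mol barrier in electronic energy above the reactant at its lowest located minimum at ωB97X-D/6-311+G(d,p)//B3LYP-D3(BJ)/def2-SVP in the gas phase.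

Now the other end of the step: what separates `CC(=O)N1C=C(C(C)(C)C)C1` from `C=C(/C=N/C(C)=O)C(C)(C)C`? Again we begin at the geometry's own level, with a reaction energy that comes to -10.1 kcal/mol in electronic energy between the reactant and the product, each at its lowest located minimum at B3LYP-D3(BJ)/def2-SVP in the gas phase. Beside it stands a reaction energy that comes to -8.9 kcal/mol in electronic energy between the reactant and the product, each at its lowest located minimum at B3LYP/def2-SVP//B3LYP-D3(BJ)/def2-SVP in the gas phase. The three basis sets open with a reaction energy that comes to -9.2 kcal/mol in electronic energy between the reactant and the product, each at its lowest located minimum at M06-2X/6-31G(d)//B3LYP-D3(BJ)/def2-SVP in the gas phase. Next comes a reaction energy that comes to -9.4 kcal/mol in electronic energy between the reactant and the product, each at its lowest located minimum at M06-2X/6-311+G(d,p)//B3LYP-D3(BJ)/def2-SVP in the gas phase. The third of them carries a reaction energy that comes to -9.0 kcal/mol in electronic energy between the reactant and the product, each at its lowest located minimum at M06-2X/def2-TZVP//B3LYP-D3(BJ)/def2-SVP in the gas phase. The series closes with a reaction energy that comes to -7.4 kcal/mol in electronic energy between the reactant and the product, each at its lowest located minimum at ωB97X-D/6-311+G(d,p)//B3LYP-D3(BJ)/def2-SVP in the gas phase.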